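Start with what is drawn. The first partner, `[H]/N=[C:9](\C)[CH:6](N)[OH:4]`, has an imine carbon, C9, that carries a methyl group and an imine nitrogen with its hydrogen. Next to it sits C6, which bears an amino group, a hydrogen and the hydroxyl oxygen O4 with its hydrogen H4. The second partner is dinitrogen, `[N:5]#[N:2]`, with the atoms N5 and N2. The products are `[H]/N=N\C(C)=N\[H]` and `NC=O`.

Two bonds break and two bonds form as drawn. C9-C6 breaks and H4-O4 breaks. C9-N5 forms and N2-H4 forms. Alongside this, C6-O4 rises to a double bond, and N5-N2 drops to a double bond. The atoms H4, O4, C6, C9, N5 and N2 form a ring of six atoms at the transition state.

What would one expect from these structures alone? The forecaster reasoned that dinitrogen would be a poor partner at both of its ends. It should be reluctant to attack the imine carbon and reluctant to take a hydrogen from a hydroxyl group. The forecaster argued that the new carbonyl group would repay only part of the cost of opening the triple bond. The amino group on C6 and the imine nitrogen on C9 were expected to help only slightly, so a very high barrier was expected. The forecaster judged the step to be strongly uphill, so the transition state should come late and look like the products. The forecaster thought that H4-O4 would loosen before N2-H4 closes, since dinitrogen should be slow to accept the hydrogen. The forecaster concluded that the heavy-atom changes and the hydrogen shift would be separated, giving two stages over one saddle point.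

Now the calculation, followed from the reactant end. Two conventions apply throughout: the level is B3LYP-D3(BJ)/def2-SVP in the gas phase and the energies are given in electronic energy, unless something else is named; a barrier is counted from the complex of the two partners, and bond orders are Wiberg bond orders in the IAO basis.

A good place to look at the carbon-carbon bond and the hydroxyl group side by side is near the start of the stretch: 24% into the stretch of the path in which the bonds change, the electronic energy at B3LYP-D3(BJ)/def2-SVP in the gas phase stands at 45.5 kcal/mol above the complex of the two partners; N2-H4 is 1.85 Å long (bond order 0.07), C9-N5 is 2.32 Å long (0.07), H4-O4 is 0.97 Å long (0.80), C9-C6 is 2.02 Å long (0.67).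

The next thing to watch is the hydrogen H4 between O4 and N2, along with the contact from C9 to N5. At the top of the profile, 67% into that stretch the energy stands at 74.5 kcal/mol; N2-H4 is 1.25 Å long (bond order 0.47), C9-N5 is 1.91 Å long (0.55), H4-O4 is 1.21 Å long (0.40), C9-C6 is 2.50 Å long (0.17).

As for the sequence of the two bonds at C9, along the path C9-N5 lags behind C9-C6. The hydroxyl bond can be set against the carbon-carbon bond as well: along the path C9-C6 changes before H4-O4. For the two bonds to H4, the blind forecast that H4-O4 would change before N2-H4 along the path stays open: the calculation does not settle it.

On the position of the saddle point, the forecast that the transition state would be late holds: judged by how far the bond changes have come, the transition state is late. The forecast that the path would run in two stages does not hold: the path has a single stage.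

That leaves the height of the climb. The path's own level yields a 74.5 kcal/mol barrier in electronic energy above the complex of the two partners at B3LYP-D3(BJ)/def2-SVP in the gas phase. Single-point energies on the same geometries give a 92.2 kcal/mol barrier in electronic energy above the complex of the two partners at ωB97M-V/def2-TZVP//B3LYP-D3(BJ)/def2-SVP in the gas phase. Concerning the height, the blind forecast of 62.0 kcal/mol for the barrier in electronic energy above the complex of the two partners at B3LYP-D3(BJ)/def2-SVP in the gas phase came out 12.5 kcal/mol too low.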